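You are looking for two bonds in `C[Si-:6](C)[S@H+:7]CCC(F)(F)F>>C[SiH:6](C)[S:7]CCC(F)(F)F`: Si6-H7 forms and S7-H7 breaks.

The step drawn here, read from left to right, is a shift of a hydrogen from sulfur to silicon in the Lewis adduct of a silylene with a single thiol molecule, the second half of the insertion into the S-H bond, computed in the gas phase.

What stands on the left? The reactant, `C[Si-:6](C)[SH+:7]CCC(F)(F)F`, is one molecule with two formal charges in it, a minus on Si6 and a plus on S7. Which groups sit at these two atoms? Si6 bears two methyl groups and has no hydrogen of its own, and it makes three bonds in all. S7 also makes three bonds, and one of them is S7-H7; another goes to a chain of two methylene groups that ends in the trifluoromethyl group. And on the right? The product, `C[SiH:6](C)[S:7]CCC(F)(F)F`, is again one molecule, this time with no formal charge on any atom. Where is H7 now? It stands on Si6, which makes four bonds as drawn and has lost its minus. S7 has lost its plus and makes two bonds, with no hydrogen left on it. How many atoms does the drawing ask you to watch? Three: Si6, S7 and H7, the hydrogen being the one atom that changes its partner.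

The level is B3LYP-D3(BJ)/def2-SVP in the gas phase, for geometries and harmonic frequencies too; both reaction energies are differences between the reactant and the product, each at its lowest located minimum, product side less reactant side; the class is one in which one molecule becomes another; 298.15 K, every species an ideal gas at 1 atm; the entropy term means minus the temperature times the entropy of the product side less that of the reactant side, so lost entropy shows as a plus. This step's reaction energy: -52.5 kcal/mol in electronic energy, -51.2 kcal/mol in free energy; the correction is +1.3 kcal/mol. The entropy term alone comes to +0.7 kcal/mol: as many molecules leave as entered, and what changes is mostly vibration; what is left of the correction, +0.6 kcal/mol, is zero-point energy and thermal enthalpy. Over all 17,607 computed steps in which one molecule becomes another, whatever their class, none larger than 26 non-hydrogen atoms, +0.1 kcal/mol is the median correction, and from -1.6 kcal/mol to +3.1 kcal/mol lie four in five; without a class to go by, the rule by the count of molecules gives the estimate: the electronic reaction energy itself, with a margin of 3.0 kcal/mol. In this class by itself 141 steps are counted: a median correction of +1.3 kcal/mol, with four in five from +0.5 kcal/mol to +2.2 kcal/mol; this step lies inside that range. The class's own rule puts the reaction energy in free energy of a further step of the class at its electronic reaction energy plus 1.3 kcal/mol, margin 0.9 kcal/mol, and at least four in five of the counted corrections lie that near the median; a margin here is on the correction alone, not on the reaction energy's own accuracy; the class's margin, 0.9 kcal/mol, is more than half of its median correction's 1.3 kcal/mol: the class's rule tells the sign of the correction rather than its size. On this step the rule by the count of molecules adds nothing: -52.5 kcal/mol against -51.2 kcal/mol computed, 1.3 kcal/mol apart, inside the count's margin of 3.0 kcal/mol. The class's rule on this step: -52.5 kcal/mol plus 1.3 kcal/mol gives -51.2 kcal/mol, which is the computed value to the tenth; the nearer estimate is the class's.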